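`CC(=O)[N-:9][N+:5](C)=[CH2:1].C[C:6]#[CH:8]>>CC(=O)[N:9]1[N:5](C)[CH2:1][CH:8]=[C:6]1C`

`CC(=O)[N-:9][N+:5](C)=[CH2:1].c1csc([C:6]#[CH:8])c1>>CC(=O)[N:9]1[N:5](C)[CH2:1][CH:8]=[C:6]1c1cccs1`

The pair shown is made of two reactions of a single class: each time, from left to right as drawn, a 1,3-dipolar cycloaddition of an azomethine imine to an alkyne.

Common to both members: the left-hand side holds the azomethine imine `[CH2:1]=[N+:5](C)[N-:9]C(C)=O`, a three-atom chain C1-N5-N9 with C1 a methylene end, a methyl group on N5, an acetyl group on N9, a formal plus on N5 and a formal minus on N9. Its partner is a terminal alkyne, with C6 and C8 joined by the triple bond and C8 carrying the hydrogen. The right-hand side of each member is one neutral molecule with a five-membered ring containing two nitrogens side by side. Walk the ring and you get N9, N5, C1, C8, C6, back to N9. Two new bonds close it: C1-C8 and N9-C6. C1-N5 drops to a single bond. C8-C6, triple on the left-hand side, is a double bond on the right-hand side. No drawn bond is lost outright. Both formal charges are gone. The one group that changes is the substituent on C6: a methyl group in the methyl member, a 2-thienyl group in the 2-thienyl member. It sits right on an atom whose bonds change, on both sides: on the alkyne carbon C6 at the left, on the ring carbon C6 bonded to N9 at the right.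

A difference of 1.0 kcal/mol or less is too close to call; above that, the lower reaction energy is the more negative or less positive one; reactants and products keep the structures optimised at B3LYP-D3(BJ)/def2-SVP, at whichever level their energy is computed; what is compared throughout is the electronic reaction energy in the gas phase; one definition serves both members: right-hand side less left-hand side, taken between the separate, relaxed molecules of the two sides.

At B3LYP-D3(BJ)/def2-SVP the reaction energy of the methyl member is -64.1 kcal/mol and that of the 2-thienyl member -62.0 kcal/mol; the two differ by 2.1 kcal/mol, with the methyl member the lower.

For the reaction energy at B3LYP-D3(BJ)/def2-TZVP the calculation returns -55.5 kcal/mol for the methyl member and -53.4 kcal/mol for the 2-thienyl member: the methyl member is lower in reaction energy by 2.1 kcal/mol.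

On paper, the 2-thienyl member's reaction forwards and the methyl member's backwards add up to an exchange, whose energy is the 2-thienyl member's reaction energy less the methyl member's.

Between B3LYP-D3(BJ)/def2-SVP and B3LYP-D3(BJ)/def2-TZVP the shifts in reaction energy are +8.6 kcal/mol for the methyl member, +8.6 kcal/mol for the 2-thienyl member: the difference stays at +2.1 kcal/mol, the same to the tenth.

Within the class (263 counted pairs from 257 reactions), signs aside, the median is 9.1 kcal/mol for a reaction energy's shift and 0.4 kcal/mol for a difference's change, and 0.8 kcal/mol bounds the change in eight pairs out of ten; a lower member is named at B3LYP-D3(BJ)/def2-SVP in 197 pairs; at B3LYP-D3(BJ)/def2-TZVP that member stays lower in 189, gives way in none, and the call is too close in 8; this pair is one of the pairs counted for the class.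

If a pair is a new one of this class, the difference at B3LYP-D3(BJ)/def2-SVP is kept as the estimate at B3LYP-D3(BJ)/def2-TZVP, with 0.8 kcal/mol either way covering eight cases out of ten; in 189 of the 197 ranked pairs the lower member stays the same; for a single reaction energy the median shift is 9.1 kcal/mol: at least twice a difference's 0.4 kcal/mol; what is measured is the change of level, not the error of either level.

The rule holds exactly here: the difference is the same to the tenth at both settings; the ranking is the same both times: the methyl member lies lower at B3LYP-D3(BJ)/def2-SVP and at B3LYP-D3(BJ)/def2-TZVP.

How often such an estimate holds was counted on some computed cases of the class; for further cases it may hold less often.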